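At the reactant end of the path, before any bond has started to change, two separate molecules are present, and the reaction as drawn is `CC[C:10](=[C:4]=[O:7])[C:2](C)=[O:6].FC(F)(F)[CH:1]=[O:3]>>CC[C:10]1=[C:2](C)[O:6][C@@H:1](C(F)(F)F)[O:3][C:4]1=[O:7]`. As drawn, from left to right, this step is a [4+2] cycloaddition of an alpha-oxoketene with a carbonyl compound to a 1,3-dioxin-4-one. The ketene `CC[C:10](=[C:4]=[O:7])[C:2](C)=[O:6]` has a cumulated chain of three atoms: O7 is doubly bonded to C4, and C4 is doubly bonded to C10. C10 carries an ethyl group and is singly bonded to C2. C2 belongs to an acetyl group: it bears a methyl group and is doubly bonded to O6. The four atoms O6, C2, C10 and C4 run in a row, with a double bond at each end of the row. The aldehyde `FC(F)(F)[CH:1]=[O:3]` is trifluoroacetaldehyde. Its carbon-oxygen double bond is C1-O3, and C1 bears one hydrogen and a trifluoromethyl group. The three fluorine atoms are on the carbon bonded to C1, one atom away from the reacting carbon.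

Two bonds form in this step, and none breaks as drawn. O6-C1 is a new bond between the acetyl oxygen and the aldehyde carbon. C4-O3 is a new bond between the ketene carbon and the aldehyde oxygen. These bonds close a ring of six members: C10, C2, O6, C1, O3 and C4. O6-C2 drops to a single bond, and C2-C10 rises to a double bond. C10-C4 drops to a single bond, and so does C1-O3. C4-O7 is drawn double on both sides of the reaction and stands outside the ring. In the product `CC[C:10]1=[C:2](C)[O:6][C@@H:1](C(F)(F)F)[O:3][C:4]1=[O:7]`, C10 still carries its ethyl group and C2 its methyl group, and these two ring carbons share the one carbon-carbon double bond of the ring. C1 is now bonded to the two ring oxygens O3 and O6, carries its hydrogen and the trifluoromethyl group, and is drawn with one defined configuration. C4 is bonded to O3, O7 and C10.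

A bond's progress is the share made of its change in Wiberg bond order from end to end of the path; the energies, electronic, in the gas phase, at B3LYP-D3(BJ)/def2-SVP, count from the complex of the two partners. 5.4 kcal/mol is the barrier, -29.6 kcal/mol the reaction energy. The saddle point has O6-C1 at 1.97 Å (bond order 0.29) and C4-O3 at 2.15 Å (bond order 0.17). On the mean the two forming bonds have come 22% of their way at the saddle point; the 136 steps of its class computed alike show a median of 24%, eight of ten between 19% and 32%: this step lies inside that span. These steps split at their median reaction energy, -22.6 kcal/mol: the more downhill half has its saddle points at a median of 22%, the other half at 27%: in this class the bonds have come less far at the saddle points of the more downhill steps; this step is of the more downhill half. Three classes, computed alike and ordered by their median reaction energies, each with that median and, behind it, the median of how far the bonds have come at its saddle points: 55 steps of the kind a 1,3-dipolar cycloaddition of a nitrile sulfide to a nitrile: -51.7 kcal/mol, 20%; this step's own class, 136 steps: -22.6 kcal/mol, 24%; 72 steps of the kind a [2,3]-sigmatropic rearrangement of a propargylic sulfenate to an allenyl sulfoxide: +4.1 kcal/mol, 50%. In this step's class the bonds have come within 8 points of the class's median in eight of ten or more of the steps: so much to allow for on a next step of the class; less far the more downhill that next step is. At the more reliable ωB97M-V/def2-TZVP the median reaction energy for the [2,3]-sigmatropic rearrangement of a propargylic sulfenate to an allenyl sulfoxide would be about -4 kcal/mol in place of +4.1 kcal/mol, so over half of the steps counted for it are downhill, not uphill.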